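The question: which path does the step `C[C:1](C)=[CH:3]N.C[C:7](N)=[O:5]>>C[C:7]1(N)[O:5][C:1](C)(C)[CH:3]1N` take, and how high is its barrier?

C1 carries two methyl groups and is double-bonded to C3, which carries an amino group. C7 carries a methyl group and an amino group and is double-bonded to O5. Two bonds form, C7-C3 and O5-C1, while C1-C3 drops to a single bond and C7-O5 drops to a single bond. The drawn product has a four-membered ring made of C7, O5, C1 and C3.

The forecaster reasoned that the polarities were mismatched for a route through an intermediate. It reasoned that C1 would be the nucleophilic end of the alkene and would have to bond to O5, itself the nucleophilic end of the amide. Closing O5-C1 first would put a carbanion on C3, and closing C7-C3 first would leave a cation at C1 with an alkoxide on O5. The forecaster judged the second option the less bad because the two methyl groups on C1 would help to carry positive charge. The forecaster expected a path in one stage through a single transition state, and it expected C7-C3 to change before O5-C1. The forecaster judged the step demanding and uphill in energy, so the transition state should lie late. The forecaster guessed the barrier by balancing the orbital constraint against the partial polar help.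

Now the path itself. Energies are given in electronic energy at B3LYP-D3(BJ)/def2-SVP in the gas phase, unless something else is named, and a barrier is counted from the complex of the two partners. In addition, by bond order is meant the Wiberg bond order in the IAO basis. Take the atom pairs C7-C3 and O5-C1: at 23% of the stretch of the path in which the bonds change the electronic energy at B3LYP-D3(BJ)/def2-SVP in the gas phase is 61.7 kcal/mol above the complex of the two partners, with C7-C3 at 2.11 Å (bond order 0.23), O5-C1 at 2.05 Å (0.13).

Where does the transition state lie? The transition state comes at 34% of the stretch of the path in which the bonds change. Regarding its position, the blind forecast that the transition state would be late does not hold: judged by how far the bond changes have come, the transition state is early.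

How high is this saddle point? The calculation gives a barrier of 65.0 kcal/mol in electronic energy above the complex of the two partners at B3LYP-D3(BJ)/def2-SVP in the gas phase. Beside it stands a barrier of 63.8 kcal/mol in electronic energy above the complex of the two partners at ωB97M-V/def2-TZVP//B3LYP-D3(BJ)/def2-SVP in the gas phase. The blind forecast of 38.0 kcal/mol for the barrier in electronic energy above the complex of the two partners at B3LYP-D3(BJ)/def2-SVP in the gas phase lies 27.0 kcal/mol under the calculated value.

The blind forecast that C7-C3 would change before O5-C1 along the path has the numbers leaning in its favour: the bond orders put C7-C3 ahead, though the lead is not wide enough on every measure for a firm call. On the shape of the path, the forecast that the path would run in one stage holds: the path runs in one stage.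

Now C7-C3 and O5-C1 once again: at 95% of the stretch of the path in which the bonds change the electronic energy at B3LYP-D3(BJ)/def2-SVP in the gas phase is 25.9 kcal/mol above the complex of the two partners, with C7-C3 at 1.66 Å (bond order 0.88), O5-C1 at 1.58 Å (0.84). At 95% of that stretch the path is not yet at its end: the energy there lies 10.0 kcal/mol above the minimum at the product end of the path. The step has a 15.9 kcal/mol reaction energy in electronic energy between the minima at the two ends of the path at B3LYP-D3(BJ)/def2-SVP in the gas phase.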